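Step as drawn: `Br/[CH:2]=[CH:8]/[CH:6]=[CH2:5].FC[CH:9]=[O:4]>>FC[C@@H:9]1[CH2:5][CH:6]=[CH:8][C@H:2](Br)[O:4]1`. Bromine sits on C2, one end of the diene chain, and C5, the other end, is a bare methylene. C9 is the carbonyl carbon, joined to O4 and carrying the fluoromethyl group, so fluorine stands one carbon away from the reacting centre. As drawn, from left to right, this step is a hetero-Diels-Alder reaction of a diene with a heterodienophile. Two bonds form, C5-C9 and C2-O4, and these close a six-membered ring of C9, C5, C6, C8, C2 and O4. In the same step C6-C8 rises to a double bond, while C5-C6, C8-C2 and C9-O4 each drop to a single bond.

Now the barrier, from the structures alone. The forecaster reasoned that the fluoromethyl group would lower the energy of the carbonyl's empty orbital. That should make this aldehyde a better dienophile than a plain alkyl aldehyde. The bromine was expected to deactivate the diene mildly. So the forecaster expected a barrier in the usual range for an uncatalysed reaction of a modest diene with an activated aldehyde.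

Then the reaction energy. The forecaster argued that a carbonyl pi bond was stronger than a carbon-carbon pi bond. It concluded that the step should be less exothermic than an all-carbon cycloaddition. It thought a halogen on a carbon bonded to oxygen would stabilise the product only modestly. A moderately downhill reaction was expected.

Convention first: unless something else is named, barriers are counted from the separated molecules and given in electronic energy, in the gas phase, at ωB97M-V/def2-TZVP//B3LYP-D3(BJ)/def2-SVP. The saddle point sits at a barrier of 21.8 kcal/mol in electronic energy above the separated molecules at ωB97M-V/def2-TZVP//B3LYP-D3(BJ)/def2-SVP in the gas phase. The blind forecast of 24.0 kcal/mol for the barrier in electronic energy above the separated molecules at ωB97M-V/def2-TZVP//B3LYP-D3(BJ)/def2-SVP in the gas phase turned out 2.2 kcal/mol too high.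

Zero-point energy is the vibrational energy a molecule keeps even at absolute zero. With that term included, the count stands at a barrier of 24.3 kcal/mol in electronic energy with zero-point energy above the separated molecules at ωB97M-V/def2-TZVP//B3LYP-D3(BJ)/def2-SVP in the gas phase. Enthalpy comes next, at a barrier of 23.1 kcal/mol in enthalpy above the separated molecules at ωB97M-V/def2-TZVP//B3LYP-D3(BJ)/def2-SVP in the gas phase. Free energy with harmonic modes brings a barrier of 37.7 kcal/mol in free energy (harmonic, 1 atm) above the separated molecules at ωB97M-V/def2-TZVP//B3LYP-D3(BJ)/def2-SVP in the gas phase. Swapping the low-mode treatment brings a barrier of 38.0 kcal/mol in free energy (low modes after Grimme, 1 atm) above the separated molecules at ωB97M-V/def2-TZVP//B3LYP-D3(BJ)/def2-SVP in the gas phase. Changing the standard state brings a barrier of 35.8 kcal/mol in free energy (harmonic, 1 M) above the separated molecules at ωB97M-V/def2-TZVP//B3LYP-D3(BJ)/def2-SVP in the gas phase. The low-mode version of that comes to a barrier of 36.1 kcal/mol in free energy (low modes after Grimme, 1 M) above the separated molecules at ωB97M-V/def2-TZVP//B3LYP-D3(BJ)/def2-SVP in the gas phase.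

The other starting point is the complex that the two molecules form. Turning to it, the calculation has a barrier of 23.6 kcal/mol in electronic energy above the complex of the two partners at ωB97M-V/def2-TZVP//B3LYP-D3(BJ)/def2-SVP in the gas phase. Its counterpart among the free energies is a barrier of 27.5 kcal/mol in free energy (low modes after Grimme, 1 M) above the complex of the two partners at ωB97M-V/def2-TZVP//B3LYP-D3(BJ)/def2-SVP in the gas phase. Counted from the complex of the two partners the barrier in electronic energy at B3LYP-D3(BJ)/def2-SVP in the gas phase is 3.6 kcal/mol higher than counted from the separated molecules. Keep basis-set superposition in mind: with a double-zeta basis, partners that sit close use each other's basis functions, so the complex and the saddle point both come out a few kcal/mol too low relative to the separated molecules.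

Last, where the step leads. The path shows a reaction energy of -31.9 kcal/mol in electronic energy between the minima at the two ends of the path at B3LYP-D3(BJ)/def2-SVP in the gas phase. The calculation also has a reaction energy of -31.6 kcal/mol in electronic energy between the minima at the two ends of the path at ωB97M-V/def2-TZVP//B3LYP-D3(BJ)/def2-SVP in the gas phase. The two sides show a reaction energy of -33.4 kcal/mol in electronic energy between the separate, relaxed molecules of the two sides at ωB97M-V/def2-TZVP//B3LYP-D3(BJ)/def2-SVP in the gas phase. The blind forecast of -20.0 kcal/mol for the reaction energy in electronic energy between the separate, relaxed molecules of the two sides at ωB97M-V/def2-TZVP//B3LYP-D3(BJ)/def2-SVP in the gas phase turned out 13.4 kcal/mol too high.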